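Question: for the cycloaddition of `C=[N+]([O-])CC(=O)OC` to `O=C1C=CCO1`, follow the changing bonds along the computed path and give the position of the transition state and the barrier.

Answer. The structures come before any number. In `COC(=O)C[N+:1](=[CH2:9])[O-:6]` the three reacting atoms are the methylene carbon C9, the positively charged nitrogen N1 and the negatively charged oxygen O6. C9 is an unsubstituted methylene end. N1 carries, besides C9 and O6, a methylene group that leads to a methyl ester. In `O=C1OC[CH:8]=[CH:3]1` the reacting atoms are the two alkene carbons of a five-membered lactone ring. C3 sits next to the lactone carbonyl carbon, and C8 sits next to the ring methylene group that is bonded to the ring oxygen.

The product `COC(=O)C[N:1]1[CH2:9][C@@H:8]2COC(=O)[C@@H:3]2[O:6]1` tells which bonds have to change. C9-C8 forms and O6-C3 forms, so a new ring of five atoms is fused onto the lactone along C8-C3. C9-N1 drops to a single bond, and C8-C3 drops to a single bond as well. The formal charges on N1 and O6 are gone in the product. At the transition state the reacting atoms form a ring of five atoms, and the arrangement treated is endo.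

Three things are open. Where do the atoms of the two new bonds stand near the reactant end of the path, and at what energy? Where on the path does the transition state lie, and how high is it? Do the bonds change in one go or in separate phases?

Two conventions are needed for the walk along the path: bond orders are Wiberg bond orders in the IAO basis and charges are IAO charges, and what follows is electronic energy at B3LYP-D3(BJ)/def2-SVP in the gas phase wherever nothing else is named, with each barrier counted from the complex of the two partners.

Look at the two contacts between the partners near the reactant end, carbon to carbon and oxygen to carbon: at 26% of the stretch of the path in which the bonds change the electronic energy at B3LYP-D3(BJ)/def2-SVP in the gas phase is 11.3 kcal/mol above the complex of the two partners, with C9-C8 at 2.36 Å (bond order 0.18), O6-C3 at 2.40 Å (0.12).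

The next thing to locate is the top of the profile. In the calculation the transition state lies at 47% of the stretch of the path in which the bonds change, and judged by how far the bond changes have come, the transition state is early. The height of that top is a barrier in electronic energy above the complex of the two partners at B3LYP-D3(BJ)/def2-SVP in the gas phase that comes to 15.4 kcal/mol. A single-point energy on the same geometries yields a barrier in electronic energy above the complex of the two partners at ωB97M-V/def2-TZVP//B3LYP-D3(BJ)/def2-SVP in the gas phase that comes to 20.3 kcal/mol.

How is the change of each new bond spread over the path? For the carbon-carbon contact, C9-C8 reaches half of its change at 48% of the stretch of the path in which the bonds change; for the oxygen-carbon contact, O6-C3 reaches half of its change at 65% of that stretch. On the question of phases, along the path the bonds change in one stage.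

What remains is the product end, where the two contacts are to be read again as ring bonds of the bicyclic product, along with the energy relative to the starting complex: at 96% of the stretch of the path in which the bonds change the electronic energy at B3LYP-D3(BJ)/def2-SVP in the gas phase is 9.5 kcal/mol below the complex of the two partners, with C9-C8 at 1.56 Å (bond order 0.95), O6-C3 at 1.61 Å (0.84).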